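The ring in which the bonds change has six atoms at the saddle point, and the reaction as drawn names them: `C[C:7]1=[CH:5][CH:4]=[CH:6]C1.FC(F)C[CH:3]=[O:8]>>C[C@:7]12C[C@H:6]([CH:4]=[CH:5]1)[C@@H:3](CC(F)F)[O:8]2`. C7, C5, C4 and C6 come from `C[C:7]1=[CH:5][CH:4]=[CH:6]C1`, while C3 and O8 come from `[O:8]=[CH:3]CC(F)F`. The methyl group stands on C7, the difluoroethyl chain on C3. What must happen in this ring? Two bonds form, C6-C3 and C7-O8. C3-O8 drops to a single bond, C5-C7 drops to a single bond, C6-C4 drops to a single bond, and C4-C5 rises to a double bond.

The step drawn here, read from left to right, is a hetero-Diels-Alder reaction of a diene with a heterodienophile.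

The calculation locates an exo saddle point. It and the minima on both sides were optimised at B3LYP-D3(BJ)/def2-SVP, and each further level is a single point on those geometries. What has to be known before a barrier can mean anything? Where it is counted from, and at which level. Here, unless something else is named, barriers are counted from the separated molecules and given in electronic energy, in the gas phase, at B3LYP-D3(BJ)/def2-SVP. The first number to ask for is a 12.9 kcal/mol barrier in electronic energy above the separated molecules at B3LYP-D3(BJ)/def2-SVP in the gas phase.

Is that number a property of the saddle point alone, or of the level too? Only further levels can say. On the same geometries the calculation brings an 11.8 kcal/mol barrier in electronic energy above the separated molecules at B3LYP-D3(BJ)/6-31G(d)//B3LYP-D3(BJ)/def2-SVP in the gas phase. Next stands a 14.2 kcal/mol barrier in electronic energy above the separated molecules at M06-2X/6-31G(d)//B3LYP-D3(BJ)/def2-SVP in the gas phase. The sequence goes on with a 17.2 kcal/mol barrier in electronic energy above the separated molecules at M06-2X/def2-TZVP//B3LYP-D3(BJ)/def2-SVP in the gas phase. Then comes a 16.4 kcal/mol barrier in electronic energy above the separated molecules at ωB97X-D/6-311+G(d,p)//B3LYP-D3(BJ)/def2-SVP in the gas phase. The last of the levels yields an 18.2 kcal/mol barrier in electronic energy above the separated molecules at ωB97X-D/def2-TZVP//B3LYP-D3(BJ)/def2-SVP in the gas phase.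

What separates the two ends of the step? The sceptic asks this in the same order, starting from a reaction energy that comes to -13.3 kcal/mol in electronic energy between the separate, relaxed molecules of the two sides at B3LYP-D3(BJ)/def2-SVP in the gas phase. Next stands a reaction energy that comes to -14.0 kcal/mol in electronic energy between the separate, relaxed molecules of the two sides at B3LYP-D3(BJ)/6-31G(d)//B3LYP-D3(BJ)/def2-SVP in the gas phase. Then comes a reaction energy that comes to -20.2 kcal/mol in electronic energy between the separate, relaxed molecules of the two sides at M06-2X/6-31G(d)//B3LYP-D3(BJ)/def2-SVP in the gas phase. The sequence goes on with a reaction energy that comes to -14.9 kcal/mol in electronic energy between the separate, relaxed molecules of the two sides at M06-2X/def2-TZVP//B3LYP-D3(BJ)/def2-SVP in the gas phase. After it stands a reaction energy that comes to -14.5 kcal/mol in electronic energy between the separate, relaxed molecules of the two sides at ωB97X-D/6-311+G(d,p)//B3LYP-D3(BJ)/def2-SVP in the gas phase. The last of the levels yields a reaction energy that comes to -13.0 kcal/mol in electronic energy between the separate, relaxed molecules of the two sides at ωB97X-D/def2-TZVP//B3LYP-D3(BJ)/def2-SVP in the gas phase.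

How far does each barrier stand from the one at the level of the geometry? Take the levels in the order of the barriers. To begin with, from B3LYP-D3(BJ)/def2-SVP to B3LYP-D3(BJ)/6-31G(d)//B3LYP-D3(BJ)/def2-SVP the barrier, counted from the separated molecules, falls by 1.1 kcal/mol; both barriers are in electronic energy in the gas phase. Next in line, from B3LYP-D3(BJ)/def2-SVP to M06-2X/6-31G(d)//B3LYP-D3(BJ)/def2-SVP the barrier, counted from the separated molecules, rises by 1.3 kcal/mol; both barriers are in electronic energy in the gas phase. For the level after that, from B3LYP-D3(BJ)/def2-SVP to M06-2X/def2-TZVP//B3LYP-D3(BJ)/def2-SVP the barrier, counted from the separated molecules, rises by 4.3 kcal/mol; both barriers are in electronic energy in the gas phase. The question goes on, and from B3LYP-D3(BJ)/def2-SVP to ωB97X-D/6-311+G(d,p)//B3LYP-D3(BJ)/def2-SVP the barrier, counted from the separated molecules, rises by 3.5 kcal/mol; both barriers are in electronic energy in the gas phase. One level remains: from B3LYP-D3(BJ)/def2-SVP to ωB97X-D/def2-TZVP//B3LYP-D3(BJ)/def2-SVP the barrier, counted from the separated molecules, rises by 5.3 kcal/mol; both barriers are in electronic energy in the gas phase.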